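I start from the drawing: `COC[C:6]1=[CH:8][CH:4]=[CH:9][C@@:7]1(C)[C:5](=O)OC>>COC[C:6]1=[C:7](C)[C@H:9]([C:5](=O)OC)[CH:4]=[CH:8]1`. I read the groups now. C7 is a ring carbon and carries a methyl group and the ester group. C5 is the carbonyl carbon of that ester. C9 sits beside C7 and carries one hydrogen. C6 is the other neighbour of C7 and carries the methoxymethyl group. The ring has five carbons: C7, C9, C4, C8 and C6. Now I commit to the bonds. C5-C7 breaks and C5-C9 forms. As drawn, C9-C4 drops to a single bond and C8-C6 drops to a single bond. C7-C6 rises to a double bond and C4-C8 rises to a double bond. On the right of the arrow, C9 carries the ester group and C7 keeps its methyl group. As drawn, from left to right, this step is a [1,5]-sigmatropic shift of an acyl group around a cyclopentadiene ring.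

What would one expect from these structures? The forecaster reasoned that an ester group would migrate far more easily than an alkyl group. It thought that the carbonyl pi system could overlap with the partial bonds at C7 and C9. It reasoned that the carbonyl oxygen could accept charge. The forecaster expected a barrier markedly lower than that of a methyl shift. The forecaster pictured C5 roughly midway between C7 and C9 at the transition state. It concluded that C5-C7 would break and C5-C9 would form together. The forecaster expected a central transition state and a path in one stage.

I fix my terms now. Energies are given in electronic energy at B3LYP-D3(BJ)/def2-SVP in the gas phase, unless something else is named, and a barrier is counted from the minimum at the reactant end of the path. In the same way, the bond orders are of Wiberg's kind, in the IAO basis and the charges are IAO charges.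

I turn to C5 and its two ring partners, C7 and C9. 25% into the stretch of the path in which the bonds change, the electronic energy at B3LYP-D3(BJ)/def2-SVP in the gas phase stands at 18.2 kcal/mol above the minimum at the reactant end of the path; C5-C9 is 2.09 Å long (bond order 0.13), C5-C7 is 1.66 Å long (0.77).

Where does the transition state lie? The transition state comes at 47% of the stretch of the path in which the bonds change. The blind forecast that the transition state would be central holds: judged by how far the bond changes have come at the transition state, 51% on average (under 40% early, over 60% late), the transition state is central; the per cent of the stretch says where it lies on the way, which is another measure.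

How high is the climb? The calculation finds a 31.3 kcal/mol barrier in electronic energy above the minimum at the reactant end of the path at ωB97M-V/def2-TZVP//B3LYP-D3(BJ)/def2-SVP in the gas phase. Next to it stands a 29.5 kcal/mol barrier in electronic energy above the minimum at the reactant end of the path at B3LYP-D3(BJ)/def2-SVP in the gas phase. The blind forecast of 26.0 kcal/mol for the barrier in electronic energy above the minimum at the reactant end of the path at B3LYP-D3(BJ)/def2-SVP in the gas phase was 3.5 kcal/mol too low.

Do C5-C7 and C5-C9 change together or one after the other? C5-C7 is half changed at 45% of the stretch of the path in which the bonds change, and C5-C9 is half changed at 48% of that stretch. The blind forecast that the two bonds would change together along the path is left without a verdict here.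

The shape of the path comes next: the forecast that the path would run in one stage holds: along the path the bonds change in one stage.

I go back to C5-C9 and C5-C7 for one more look. 97% into the stretch of the path in which the bonds change, the electronic energy at B3LYP-D3(BJ)/def2-SVP in the gas phase stands at 9.5 kcal/mol above the minimum at the reactant end of the path; C5-C9 is 1.56 Å long (bond order 0.88), C5-C7 is 2.27 Å long (0.05).

At 97% of that stretch the path is not yet at its end: the energy there lies 9.8 kcal/mol above the minimum at the product end of the path. The step has a reaction energy of -0.3 kcal/mol in electronic energy between the minima at the two ends of the path at B3LYP-D3(BJ)/def2-SVP in the gas phase.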